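Question: for the rearrangement `[H]/N=[C:2](/NC(N)=O)[O:9]/[C-:5]=[O+]\[H]>>[H]/N=[C:2](/NC(N)=O)[C:5](O)=[O:9]`, follow the changing bonds along the computed path and state where the transition state lies and how high the barrier is.

Answer. One bond has to be made, C5-C2, and one has to be broken, C2-O9. In the reactant `[H]/N=[C:2](/NC(N)=O)[O:9]/[C-:5]=[O+]\[H]` the carbon C2 carries an imine nitrogen, the nitrogen of a urea unit and the oxygen O9. O9 in turn is bonded to C5, which is drawn with a negative formal charge and is bonded to a protonated oxygen that carries the positive formal charge. In the product `[H]/N=[C:2](/NC(N)=O)[C:5](O)=[O:9]` the carbon C2 keeps its two nitrogen neighbours but is now attached to C5. C5 has become the carbon of a carboxylic acid group, with O9 as its carbonyl oxygen and the formerly protonated oxygen as its hydroxyl group. C5-O9 rises to a double bond, and the bond from C5 to the formerly protonated oxygen drops to a single bond. The group on C2 thus moves from O9 to the neighbouring atom C5, and the reacting atoms C2, C5 and O9 form a ring of three atoms at the transition state.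

Three questions are open. How do the atoms stand, and what is the energy, near the start of the stretch in which the bonds change? Where in that stretch does the transition state lie? Do the bond changes come in one stage or in several?

Two conventions come first. On energies, unless something else is named, an energy here is an electronic energy at B3LYP-D3(BJ)/def2-SVP in the gas phase, and a barrier is counted from the minimum at the reactant end of the path. On the electronic descriptors, the charges are IAO charges and the bond orders are of Wiberg's kind, in the IAO basis.

The things to look at near the start are the distance from C5 to C2 across the angle at O9, and the bond from C2 to O9 that is still in place. In the calculation, 3% into the stretch of the path in which the bonds change, the electronic energy at B3LYP-D3(BJ)/def2-SVP in the gas phase stands at 11.9 kcal/mol above the minimum at the reactant end of the path; C5-C2 is 2.13 Å long (bond order 0.04), C2-O9 is 1.46 Å long (0.82).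

Next, the same two contacts are read at the top of the profile, where the three-atom ring is in place. There, 47% into that stretch the energy stands at 31.5 kcal/mol; C5-C2 is 1.93 Å long (bond order 0.38), C2-O9 is 1.80 Å long (0.38).

On the location of that top, the transition state comes at 47% of the stretch of the path in which the bonds change, and judged by how far the bond changes have come, the transition state is central. For each of the two bonds the path also has a midpoint of its change: C2-O9 is half changed at 41% of the stretch of the path in which the bonds change, and C5-C2 is half changed at 53% of that stretch. As for the number of stages, along the path the bonds change in one stage.

At the product end the question is what remains of the contact between C2 and O9 and what the new bond has become. The computed path ends as follows: 100% into the stretch of the path in which the bonds change, the electronic energy at B3LYP-D3(BJ)/def2-SVP in the gas phase stands at 6.4 kcal/mol below the minimum at the reactant end of the path; C5-C2 is 1.65 Å long (bond order 0.85), C2-O9 is 2.13 Å long (0.06).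

The height of the climb remains. The path itself has a 31.5 kcal/mol barrier in electronic energy above the minimum at the reactant end of the path at B3LYP-D3(BJ)/def2-SVP in the gas phase. A second energy evaluation on the same geometries yields a 33.8 kcal/mol barrier in electronic energy above the minimum at the reactant end of the path at ωB97M-V/def2-TZVP//B3LYP-D3(BJ)/def2-SVP in the gas phase.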